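`FC(F)(F)S[C:9]([O:3][CH2:8][CH:4]=[CH2:2])=[S:1]`

C9 is the hub of the starting material: it is doubly bonded to S1, singly bonded to O3, and also carries a sulfur that bears the trifluoromethyl group. O3 carries an allyl chain, with the methylene carbon C8 on the oxygen, then C4, then the alkene end C2. The step as drawn is `FC(F)(F)S[C:9]([O:3][CH2:8][CH:4]=[CH2:2])=[S:1]>>FC(F)(F)S[C:9](=[O:3])[S:1][CH2:2][CH:4]=[CH2:8]`.

The step drawn here, read from left to right, is a concerted [3,3] rearrangement of an O-allylic thiono compound to the S-allylic thiolo compound.

Reading the two sides against each other, S1-C2 forms and O3-C8 breaks. C9-O3 rises to a double bond and S1-C9 drops to a single bond. In the chain, C8-C4 rises to a double bond and C4-C2 drops to a single bond. At the transition state the reacting atoms form a ring of six atoms, in the shape of a boat.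

How high is the pass over that ring? When one saddle point can be quoted as several numbers, which number belongs to which kind of energy? And where does the count begin?

A convention is needed before any number: unless something else is named, an energy here is an electronic energy at ωB97M-V/def2-TZVP on geometries from B3LYP-D3(BJ)/def2-SVP in the gas phase, and a barrier is counted from the reactant at its lowest located minimum. The calculation places this step at a barrier above the reactant at its lowest located minimum, in electronic energy at ωB97M-V/def2-TZVP//B3LYP-D3(BJ)/def2-SVP in the gas phase that comes to 27.7 kcal/mol.

Now for the kinds of energy, one at a time. Zero-point energy is the next entry, and it brings a barrier above the reactant at its lowest located minimum, in electronic energy with zero-point energy at ωB97M-V/def2-TZVP//B3LYP-D3(BJ)/def2-SVP in the gas phase that comes to 26.2 kcal/mol.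

The enthalpy of activation is the heat content of the transition state minus the heat content of the reactant. For this rearrangement the calculation has a barrier above the reactant at its lowest located minimum, in enthalpy at ωB97M-V/def2-TZVP//B3LYP-D3(BJ)/def2-SVP in the gas phase that comes to 26.0 kcal/mol.

Free energy comes next, with a barrier above the reactant at its lowest located minimum, in free energy (harmonic, 1 atm) at ωB97M-V/def2-TZVP//B3LYP-D3(BJ)/def2-SVP in the gas phase that comes to 26.9 kcal/mol. The treatment of the low modes is a further choice, and it brings a barrier above the reactant at its lowest located minimum, in free energy (low modes after Grimme, 1 atm) at ωB97M-V/def2-TZVP//B3LYP-D3(BJ)/def2-SVP in the gas phase that comes to 26.7 kcal/mol.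

The standard state is the remaining choice. One entry for it is a barrier above the reactant at its lowest located minimum, in free energy (harmonic, 1 M) at ωB97M-V/def2-TZVP//B3LYP-D3(BJ)/def2-SVP in the gas phase that comes to 26.9 kcal/mol. Its partner is a barrier above the reactant at its lowest located minimum, in free energy (low modes after Grimme, 1 M) at ωB97M-V/def2-TZVP//B3LYP-D3(BJ)/def2-SVP in the gas phase that comes to 26.7 kcal/mol.

What about the starting point? The drawing has one molecule on each side, and the path itself begins at a minimum of its own. Counting from that end, the calculation arrives at a barrier above the minimum at the reactant end of the path, in electronic energy at ωB97M-V/def2-TZVP//B3LYP-D3(BJ)/def2-SVP in the gas phase that comes to 27.7 kcal/mol.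

Where does the step lead? The rearrangement has a -14.5 kcal/mol reaction energy between the minima at the two ends of the path, in electronic energy at ωB97M-V/def2-TZVP//B3LYP-D3(BJ)/def2-SVP in the gas phase. It also has a -13.2 kcal/mol reaction energy between the minima at the two ends of the path, in electronic energy at B3LYP-D3(BJ)/def2-SVP in the gas phase.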